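A trimethylsilyl group on a ring alkene carbon is what catches the eye in `C[Si](C)(C)[C:6]1=[CH:8][CH2:5]C[CH2:7]1>>C[Si](C)(C)[C:6]1=[CH:7]C[CH:5]=[CH:8]1.[H][H]`. As drawn, from left to right, this step is a loss of dihydrogen from a five-membered ring (a 1,4-elimination across the ring). The starting material, `C[Si](C)(C)[C:6]1=[CH:8][CH2:5]C[CH2:7]1`, is a cyclopentene: five ring carbons, one double bond, and the silyl group as its one substituent. That group is attached at C6, which carries no hydrogen of its own. C6 is double-bonded to C8, and C8 carries one hydrogen. The other ring neighbour of C6 is C7, a methylene carbon, and one of its two hydrogens is H7. The other neighbour of C8 is C5, also a methylene carbon, and one of its two hydrogens is H5. Between C5 and C7 lies the one ring carbon without a label, a third methylene, and its bonds stay as drawn. So the two carbons that lose hydrogen, C5 and C7, are both methylene carbons, each bonded to one alkene carbon: C5 to C8, C7 to C6. The silyl group stands on the alkene carbon next to C7. Two bonds break, C5-H5 and C7-H7. The H5-H7 bond forms, and this new bond makes the second product, `[H][H]`. In the ring, C8-C6 drops to a single bond, C5-C8 rises to a double bond, and C6-C7 rises to a double bond. What is new in `C[Si](C)(C)[C:6]1=[CH:7]C[CH:5]=[CH:8]1` is a cyclopentadiene ring, with the silyl group still on C6 and one hydrogen each on C5 and C7. In this class one molecule passes through the saddle point; level, geometries and harmonic frequencies: B3LYP-D3(BJ)/def2-SVP, gas phase; both barriers count from the reactant at its lowest located minimum. Zero-point energy is what a molecule's vibrations keep at absolute zero; a barrier takes in its change from starting point to saddle point. This reaction's barrier: 60.5 kcal/mol in electronic energy, 55.5 kcal/mol with zero-point energy; the correction is -5.0 kcal/mol. 159 reactions counted for the class: a median correction of -4.6 kcal/mol, four in five between -5.1 kcal/mol and -4.5 kcal/mol. Taking 4.6 kcal/mol off the electronic barrier of each of these reactions gave the one with zero-point energy to within 0.5 kcal/mol in at least four cases in five: the margin to keep. What the median correction gives here, 55.9 kcal/mol, misses the computed 55.5 kcal/mol by 0.4 kcal/mol: inside the margin.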